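I start with the drawing. The whole step as drawn is `Clc1ccc(/[CH:8]=[S+:4]/[O-:5])cc1.FC(F)(F)[C:1]#[CH:6]>>FC(F)(F)[C:1]1=[CH:6][C@H:8](c2ccc(Cl)cc2)[S:4][O:5]1`. I read it atom by atom.

C8 is the carbon of the first partner. It carries one hydrogen and a phenyl ring, with a chlorine across the ring from C8. C8 is double-bonded to S4. S4 bears the formal plus charge, and O5 on S4 bears the formal minus charge. So the three atoms C8, S4 and O5 make up the chain that reacts. The second partner is a terminal alkyne. C6 carries its hydrogen. C1 carries the trifluoromethyl group. C1 and C6 share the triple bond.

As drawn, from left to right, this step is a 1,3-dipolar cycloaddition of a sulfine (a thiocarbonyl oxide) to an alkyne.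

Now the product as drawn. The ring holds C1, C6, C8, S4 and O5, five atoms. Two bonds form: C8-C6 and O5-C1. So the hydrogen-bearing end of the alkyne goes to the carbon with the aryl ring, and the carbon with the trifluoromethyl group goes to oxygen. C8-S4 drops to a single bond. C1 and C6 stay joined, by a double bond as drawn. The formal charges are gone. C8 now carries four different groups, so it is a stereocentre in the product. That is all the drawing tells me. I need numbers now.

I fix my terms here. What follows is electronic energy at B3LYP-D3(BJ)/def2-SVP in the gas phase wherever nothing else is named, with each barrier counted from the complex of the two partners. The bond orders are of Wiberg's kind, in the IAO basis.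

I look at C8-C6 and O5-C1 now. 2% into the stretch of the path in which the bonds change, the electronic energy at B3LYP-D3(BJ)/def2-SVP in the gas phase stands at 6.0 kcal/mol above the complex of the two partners; C8-C6 is 2.64 Å long (bond order 0.06), O5-C1 is 2.48 Å long (0.07).

I turn to the saddle point. Where does the transition state lie? The transition state lies at 39% of the stretch of the path in which the bonds change. How far have the two forming bonds come there? The two forming bonds have made 29% of their change in bond order at the transition state, on average: by that measure (under 40% early, over 60% late) it is early; where it lies on the way, in per cent of the stretch, is another measure. How high does it stand? The calculation gives a 13.0 kcal/mol barrier in electronic energy above the complex of the two partners at B3LYP-D3(BJ)/def2-SVP in the gas phase. Beside it stands a 19.6 kcal/mol barrier in electronic energy above the complex of the two partners at ωB97M-V/def2-TZVP//B3LYP-D3(BJ)/def2-SVP in the gas phase.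

Along the path the bonds change in one stage.

I go on to C8-C6 and O5-C1 again. 97% into the stretch of the path in which the bonds change, the electronic energy at B3LYP-D3(BJ)/def2-SVP in the gas phase stands at 40.1 kcal/mol below the complex of the two partners; C8-C6 is 1.63 Å long (bond order 0.96), O5-C1 is 1.41 Å long (1.01).

The point at 97% of that stretch is not the path's end: its energy stands 20.8 kcal/mol above the minimum at the product end of the path. The step has a reaction energy in electronic energy between the minima at the two ends of the path at B3LYP-D3(BJ)/def2-SVP in the gas phase that comes to -60.9 kcal/mol. The def2-SVP basis is too small for the bonds of oxidised sulfur. This step's reaction energy is better taken from ωB97M-V/def2-TZVP, which on the same geometries gives -53.6 kcal/mol.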